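`O=C(c1ccco1)[CH:5]=[CH2:1].FC(F)(F)[C:9](=[O:6])[O:3][OH:2]>>O=C(c1ccco1)[C@H:5]1[CH2:1][O:2]1.FC(F)(F)[C:9]([OH:6])=[O:3]`

`O=C(c1ccco1)[CH:5]=[CH2:1].C[C:9](=[O:6])[O:3][OH:2]>>O=C(c1ccco1)[C@H:5]1[CH2:1][O:2]1.C[C:9]([OH:6])=[O:3]`

Taken from left to right as drawn, the one reaction is an epoxidation of an alkene by a peracid (the Prilezhaev reaction) and so is the other.

The trifluoromethyl member, drawn first, and the methyl member, drawn second, share one alkene on the left-hand side, a ketone whose carbonyl carbon bears a furan ring and a vinyl unit. Its double bond joins C5, the carbon attached to that carbonyl carbon, to the terminal methylene carbon C1. Beside the alkene stands a peracid in each member: C9 carries a double bond to O6 and a single bond to O3, O3 is bonded to O2, and O2 bears H2. The right-hand side of each member also holds two molecules. One is an epoxide, with a three-membered ring of two carbons and one oxygen. In it, O2 is bonded to both C1 and C5. The other is a carboxylic acid, in which C9 is bonded to O3 and O6, and the former H2 sits on O6. The right-hand side has C1-O2, C5-O2 and H2-O6, which the left-hand side lacks; O2-O3 and O2-H2 are gone. C1-C5 drops to a single bond, C9-O6 drops to a single bond, and O3-C9 rises to a double bond. The one group that is changed stands on C9: a trifluoromethyl group in the trifluoromethyl member, a methyl group in the methyl member. On the left-hand side it sits directly on C9 of the peracid, an atom whose bonds to O3 and O6 change, and O3 stands between C9 and O2. On the right-hand side it sits on C9 of the acid, and the epoxide is one and the same molecule in both members.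

One definition serves both members: right-hand side less left-hand side, taken between the separate, relaxed molecules of the two sides; the level B3LYP-D3(BJ)/def2-SVP and electronic energy are common to the four reaction energies; which member has the lower, that is the more negative, reaction energy is said only for differences above 1.0 kcal/mol; reactants and products keep their gas-phase structures, and the solvent model is applied to these in a single-point calculation. For the reaction energy in the gas phase the calculation returns -47.6 kcal/mol for the trifluoromethyl member and -44.1 kcal/mol for the methyl member; the two differ by 3.5 kcal/mol, with the trifluoromethyl member the lower. In a conductor-like polarizable continuum model of toluene the trifluoromethyl member shows a reaction energy of -49.7 kcal/mol, the methyl member one of -45.4 kcal/mol, so that the trifluoromethyl member lies 4.3 kcal/mol lower. Run the methyl member's reaction forwards and the trifluoromethyl member's backwards, on paper: the energy of that exchange is the methyl member's reaction energy less the trifluoromethyl member's. On going from the gas phase to the conductor-like model of toluene the reaction energy of the trifluoromethyl member shifts by -2.1 kcal/mol, the one of the methyl member by -1.3 kcal/mol; the difference reads +3.5 kcal/mol in the gas phase and +4.3 kcal/mol in the conductor-like model of toluene and so changes by 0.8 kcal/mol. The count for this class covers 570 pairs built from 412 reactions: one reaction energy shifts by 1.5 kcal/mol and a pair's difference by 0.2 kcal/mol (median sizes); in eight pairs out of ten the difference changes by 0.5 kcal/mol at most; for the 314 pairs that can be ranked in the gas phase, the ranking in the conductor-like model of toluene is the same in 302, reversed in none and too close to call in 12; that count includes this pair. For a pair of the class that was not counted, the difference in the conductor-like model of toluene can be put equal to the one in the gas phase, a rule that is off by 0.5 kcal/mol or less eight times out of ten; of the 314 ranked pairs the ranking survives in 302; for a single reaction energy the median shift is 1.5 kcal/mol, two times the difference's 0.2 kcal/mol or more; the 0.5 kcal/mol reflects how the differences scatter, not how accurate the continuum model is. Carried over unchanged, this pair's difference would be off by 0.8 kcal/mol, outside the 0.5 kcal/mol allowed; in the gas phase as in the conductor-like model of toluene, the lower reaction energy belongs to the trifluoromethyl member.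

How often such an estimate holds was counted on some computed cases of the class; for further cases it may hold less often.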